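Let us put both reactions on the board and read them slowly. `C[C:10]#[N:7].[N-:5]=[N+:14]=[NH:4]>>C[c:10]1[n:7][n:5][n:14][nH:4]1` is the first reaction, and `[H]/[N:12]=[CH:1]\C.C1[CH2:2][CH:8]1[OH:9]>>C[CH:1]([NH2:12])[CH2:2]C[CH:8]=[O:9]` is the second reaction.

We start with the first reaction. Two molecules go in. One is acetonitrile, `C[C:10]#[N:7]`: a methyl group sits on the carbon C10, and C10 is tied to the nitrogen N7 by a triple bond. The other is hydrazoic acid, `[N-:5]=[N+:14]=[NH:4]`: three nitrogen atoms in a row. N4 at one end bears the hydrogen, N14 in the middle is drawn with a positive formal charge, and N5 at the other end is drawn with a negative one. Two bonds form. N4-C10 forms between the hydrogen-bearing end of the azide and the nitrile carbon. N5-N7 forms between the negatively drawn end of the azide and the nitrile nitrogen. Nothing in the drawing breaks outright; the triple bond of the nitrile and the two nitrogen-nitrogen bonds of the azide stay in place and turn into ring bonds. At the saddle point the reacting atoms form a ring of five atoms. What comes out is `C[c:10]1[n:7][n:5][n:14][nH:4]1`, a tetrazole. Its ring holds one carbon and four nitrogen atoms, and going round we meet C10, N7, N5, N14 and N4. The methyl group is still on C10 and the hydrogen is still on N4. The formal charges of the azide are gone from the drawing. We count the bonds to hydrogen: three in the methyl group and one on N4, each of them untouched from left to right.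

The level is ωB97M-V/def2-TZVP on geometries from B3LYP-D3(BJ)/def2-SVP in the gas phase throughout; each barrier is counted from the separated molecules. Temperature 298.15 K; zero-point and thermal terms from a frequency calculation at B3LYP-D3(BJ)/def2-SVP. For the first reaction, in kcal/mol: 28.4 in electronic energy, 29.8 with zero-point energy, 29.0 as an enthalpy, 39.7 as a free energy (harmonic, 1 atm), 37.9 as a free energy (low modes after Grimme, 1 M).

Now the second reaction. Again two molecules go in. The imine `[H]/[N:12]=[CH:1]\C` has a carbon-nitrogen double bond. C1 bears a hydrogen and a methyl group, and N12 bears a hydrogen. The partner is cyclopropanol, `C1[CH2:2][CH:8]1[OH:9]`, a ring of three carbon atoms. C8 carries the hydroxyl group, made of O9 and H9. C2 is a ring methylene next to C8, and the third ring carbon is a further methylene that bears no label. Two bonds break and two bonds form. C8-C2 breaks, and with it the small ring opens. O9-H9 breaks, which frees the hydroxyl hydrogen. C2-C1 forms, joining the freed methylene to the imine carbon. H9-N12 forms, putting a second hydrogen on the nitrogen. C8-O9 rises to a double bond. C1-N12 drops to a single bond. At the saddle point the reacting atoms C1, C2, C8, O9, H9 and N12 form a ring of six atoms. The product `C[CH:1]([NH2:12])[CH2:2]C[CH:8]=[O:9]` is an open chain. At one end stands an aldehyde group, C8 with O9; along the chain come the unlabelled methylene, then C2, then C1, which bears the amino group N12 and the methyl group. Neither the aldehyde nor the amine was there at the start, and neither the imine nor the cyclopropane ring is there at the end. We count the bonds to hydrogen here too: five on the imine and six on the cyclopropanol, and H9 is the one hydrogen that changes its partner.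

The barrier of the second reaction, kind by kind, in kcal/mol: 27.9 (electronic energy), 27.7 (with zero-point energy), 26.8 (enthalpy), 39.8 (free energy, harmonic, 1 atm), 38.0 (free energy, low modes after Grimme, 1 M). Moving the standard state from 1 atm to 1 M lowers both free-energy barriers by 1.9 kcal/mol at 298.15 K (RT ln 24.46): in each reaction two molecules become one saddle point. Apart from the standard state, the last step moves the first reaction's barrier by +0.1 and the second's by +0.1 kcal/mol: the low modes' treatment after Grimme.

Reading the two drawings side by side, in the second reaction a hydrogen is among the atoms whose bonds form or break, in the first reaction none is; both start from two molecules and end as one. The board shows further likenesses. Each reaction brings a carbon-nitrogen multiple bond with a methyl group on its carbon, and in each that carbon and that nitrogen both take up a new bond. The board shows many differences as well. One reaction closes a ring that stays in the product, the other opens a ring and ends in a chain. One has nitrogen at four of its reacting positions and formal charges in a starting molecule; the other has oxygen in play and no drawn charge anywhere. One keeps every drawn bond, the other gives up two.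

For the ring closure of nitrile and azide, the first reaction's zero-point step, +1.4 kcal/mol, lies between the first and the last tenth of the 528 reactions from two molecules with no hydrogen among the atoms whose bonds form or break: median +1.4, first and last tenth +0.3 and +2.2 kcal/mol. In the ring opening, where H9 goes from O9 to N12, the second reaction's zero-point step, -0.2 kcal/mol, lies between the first and the last tenth of the 229 reactions from two molecules, where a hydrogen goes from oxygen to nitrogen: median -0.1, first and last tenth -1.1 and +1.3 kcal/mol. With both reactions next to each other, adding zero-point energy moves the second reaction's barrier by -0.2 and the first reaction's by +1.4 kcal/mol: the second reaction's step is the lower by 1.6 kcal/mol. Now we take the bonds to hydrogen counted off the board: the first reaction has four modes above 2,500 cm-1 in the two separate molecules and four at the saddle point; the second has eleven and ten; in both the first count equals the number of bonds to hydrogen atoms. The bond O9-H9 breaks in the ring opening and H9-N12 forms, and the modes above 2,500 cm-1 move the first reaction's barrier by +0.1 and the second's by -5.3 kcal/mol: the second reaction's part is the lower by 5.4 kcal/mol; all other modes together move the first's by +1.3 and the second's by +5.1 kcal/mol. As in 72 of 100 pairs of this kind, the reaction with a hydrogen among the atoms whose bonds form or break has the lower zero-point step. Lastly, for the tetrazole ring closure set beside the cyclopropanol opening, the first reaction's barrier less the second's is +0.5 kcal/mol in electronic energy and -0.1 kcal/mol in free energy (low modes after Grimme, 1 M): the gap moves by no more than 1.0 kcal/mol.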